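`FC=[C:2]=[O:5].CC[C:9](C)=[C:3]=O`

C9-C2 forms and C3-O5 forms; C9-C3 drops to a single bond, and C2-O5 drops to a single bond. The four atoms named here come from two ketenes. The partner that supplies C2 and O5 is fluoroketene, `FC=[C:2]=[O:5]`: C2 is its inner carbon, doubly bonded to O5 on one side and to the end carbon on the other, and that end carbon bears one fluorine and one hydrogen. The partner that supplies C9 and C3 is ethyl methyl ketene, `CC[C:9](C)=[C:3]=O`: C9 is its end carbon, and C3 is its inner carbon, which bears an oxygen of its own. The ethyl group and the methyl group both stand on C9, directly on a reacting atom. The fluorine stands one atom away from C2, on a carbon that stays doubly bonded to C2 in the product.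

The whole reaction is drawn as `FC=[C:2]=[O:5].CC[C:9](C)=[C:3]=O>>CC[C@:9]1(C)/[C:2](=C/F)[O:5][C:3]1=O`. No atom is lost: the product, `CC[C@:9]1(C)/[C:2](=C/F)[O:5][C:3]1=O`, holds every atom of both partners. This product contains a four-membered ring with one oxygen in it. Its ring atoms run C9, C2, O5, C3 and back to C9. O5 links C2 and C3, and C3 carries its own oxygen as a carbonyl group, so the ring is a cyclic ester. C9 is a saturated ring carbon with four carbon neighbours: the ethyl group, the methyl group, C2 and C3. It is drawn with a defined configuration. C2 carries, outside the ring, the double bond to the fluorine-bearing carbon, which still holds its fluorine and its hydrogen, and this double bond is also drawn with a defined geometry.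

A card of this reaction's class is counted over 44 reactions that we have computed ourselves, each with a path that joins its two ends; each is, as drawn, a [2+2] cycloaddition of two ketenes to a 4-alkylidene beta-lactone (the diketene type); all of them pair ketene or a monosubstituted ketene with a disubstituted ketene, come from parent structures in which the group on the end carbon of one ketene and the second group, beside methyl, on the end carbon of the other are varied, and have 8 to 10 non-hydrogen atoms in all. The level is ωB97M-V/def2-TZVP//B3LYP-D3(BJ)/def2-SVP in the gas phase, the energies are electronic, and a barrier counts from the separated molecules. The card's median barrier is 15.7 kcal/mol, and eight of ten of its barriers lie between 9.5 kcal/mol and 20.2 kcal/mol. Tried on its own members, each left out in turn, the median of the others misses the calculated barrier by 3.5 kcal/mol on the mean; 43% of these estimates lie within two kcal/mol. Made without this reaction, the estimate is 15.9 kcal/mol. Calculated, the barrier is 5.8 kcal/mol. Among the card's barriers this one lies under the lower end of the span that holds eight of ten. The estimate is 10.1 kcal/mol too high; this miss is larger than the card's mean error, 3.5 kcal/mol. At the saddle point, C9-C2: between 1.63 Å and 2.05 Å in eight of ten of the card's reactions, 1.92 Å by the card's estimate, 1.63 Å in the calculation; C3-O5: between 2.18 Å and 2.51 Å in eight of ten of the card's reactions, 2.42 Å by the card's estimate, 2.47 Å in the calculation. Judged by how far the bond changes have come, the transition state is central.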